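`CC(C)(C)c1ccc(-[c:4]2[n:1][s:6][c:8](=O)[o:3]2)o1`

A furan ring bearing a tert-butyl group sits on C4 and a carbonyl oxygen sits on C8 in the reactant of `CC(C)(C)c1ccc(-[c:4]2[n:1][s:6][c:8](=O)[o:3]2)o1>>CC(C)(C)c1ccc([C:4]#[N+:1][S-:6])o1.O=[C:8]=[O:3]`. The step drawn here, read from left to right, is a loss of carbon dioxide from a 1,3,4-oxathiazol-2-one to a nitrile sulfide. The reactant is one molecule of two rings joined by a single carbon-carbon bond: the furan and a five-membered heterocycle of two carbons, one nitrogen, one sulfur and one oxygen. The furan oxygen lies between the carbon that bears the tert-butyl group and the carbon bonded to C4. Read round the heterocycle from C4, the atoms run N1, S6, C8, O3 and back to C4. C4 is therefore bonded to a furan carbon, N1 and O3, while C8 is bonded to S6, O3 and the carbonyl oxygen. The product side holds two molecules. One is the nitrile sulfide, in which a chain of C4, N1 and S6 hangs from the furan carbon, with a formal positive charge on N1 and a formal negative charge on S6. The other is carbon dioxide, made up of C8, O3 and the carbonyl oxygen. Two ring bonds are gone: C4-O3 breaks and S6-C8 breaks. No new bond joins atoms that stand apart in the reactant. C4-N1 is a ring bond in the reactant and a triple bond in the nitrile sulfide; C8-O3, also a ring bond, is a double bond in carbon dioxide. S6 ends with N1 as its one partner, and O3 ends with C8 as its one partner. By reaction energy is meant the difference between the separate, relaxed molecules of the two sides; both levels are run on one set of geometries, from B3LYP-D3(BJ)/def2-SVP; the energies are electronic, in the gas phase. For this step the calculation gives a reaction energy of 17.0 kcal/mol at M06-2X/def2-TZVP and of 21.7 kcal/mol at ωB97M-V/def2-TZVP: the reaction energy shifts by +4.7 kcal/mol. Within the class, over 261 counted steps, the median shift is +4.7 kcal/mol, with eight of ten between +4.4 kcal/mol and +5.0 kcal/mol; this step, one of those counted, lies inside that span. For a further step in this class, the reaction energy at ωB97M-V/def2-TZVP is estimated as the one at M06-2X/def2-TZVP plus 4.7 kcal/mol, give or take 0.3 kcal/mol, as far as that span reaches from the median; such a margin covers the move from one level to the other and says nothing of the error left at the second. Worked on this step, 17.0 kcal/mol plus 4.7 kcal/mol makes 21.7 kcal/mol: the value at ωB97M-V/def2-TZVP, to the tenth.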